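Two bonds have to be made in `C[C:2](=[CH2:1])[CH:8]=[O:9].C1C[CH:5]=[CH:6]O1>>C[C:2]1=[CH:8][O:9][C@H:6]2OCC[C@H:5]2[CH2:1]1`: C1-C5 and O9-C6, and none breaks outright, while four others change order. As drawn, from left to right, this step is a hetero-Diels-Alder reaction of a heterodiene with an alkene.

The heterodiene is methacrolein. Its chain of four atoms runs C1, C2, C8, O9: C1 is the methylene end, C2 carries the methyl group, C8 is the aldehyde carbon with its hydrogen, and O9 is the carbonyl oxygen. The alkene is dihydrofuran, a five-membered ring with its double bond between C5 and C6. C6 is bonded to the ring oxygen and bears one hydrogen; C5 bears one hydrogen and is bonded to a ring methylene.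

The two ends of the heterodiene, C1 and O9, are the atoms that meet the alkene: C1 bonds to C5, O9 bonds to C6. So the carbonyl oxygen ends up on the carbon that already bears the ring oxygen. Inside the heterodiene, C1-C2 drops to a single bond, C8-O9 drops to a single bond, and C2-C8 rises to a double bond. In the alkene, C5-C6 drops to a single bond.

The product has a new six-membered ring of C1, C2, C8, O9, C6 and C5, which shares C5 and C6 with the ring of dihydrofuran. C6 now bears two oxygens and its hydrogen, C2 keeps its methyl group on the new double bond, and C5 and C6 are stereocentres. In the transition state the reacting atoms form a ring of six atoms, and its shape is endo.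

Gas phase, electronic energies, barriers from the separated molecules; the geometries come from B3LYP-D3(BJ)/def2-SVP. 22.1 kcal/mol at B3LYP/def2-SVP, 13.9 kcal/mol at B3LYP-D3(BJ)/def2-SVP: this step's barrier moves by -8.2 kcal/mol between the two. Its class, 153 steps computed alike, has a median of -7.4 kcal/mol for that change, with eight of ten from -8.5 kcal/mol to -6.5 kcal/mol: this step lies inside that span. In eight of ten or more of these steps the class's median, added to the barrier at B3LYP/def2-SVP, gave the barrier at B3LYP-D3(BJ)/def2-SVP to within 1.1 kcal/mol: on a next step of the class computed alike allow for that much. Tried on this step: 14.7 kcal/mol expected, 13.9 kcal/mol found at B3LYP-D3(BJ)/def2-SVP: off by 0.8 kcal/mol, inside the allowance.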